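`FC(F)/[N:1]=[CH:5]/[CH:4]=[CH:7]\[O:2][SiH3:8]`

N1-Si8 is the bond to be made and O2-Si8 the bond to be broken in `FC(F)/[N:1]=[CH:5]/[CH:4]=[CH:7]\[O:2][SiH3:8]>>FC(F)[N:1](/[CH:5]=[CH:4]\[CH:7]=[O:2])[SiH3:8]`. The step drawn here, read from left to right, is a 1,5-shift of a silyl group from oxygen to nitrogen.

What does each reacting atom carry in the reactant? Si8 bears three hydrogens and is bonded to O2, the oxygen at one end of an open chain. N1 stands at the other end of that chain and bears a difluoromethyl group. Between them lie C5, C4 and C7, each with one hydrogen. N1-C5 and C4-C7 are drawn double, C5-C4 and C7-O2 single.

How do the bonds of the chain change? N1-C5 drops to a single bond and C5-C4 rises to a double bond. C4-C7 drops to a single bond and C7-O2 rises to a double bond.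

What is new in the product? N1 now bears the silyl group along with the difluoromethyl group and C5, and O2 is the oxygen of an aldehyde at C7.

The two barriers told here count from the reactant at its lowest located minimum; in this class one molecule passes through the saddle point; all at B3LYP-D3(BJ)/def2-SVP, geometries and harmonic frequencies too, as an ideal gas at 298.15 K and 1 atm. From electronic to Gibbs free energy a barrier adds three changes: zero-point energy, thermal enthalpy, and entropy times minus the temperature. This step's barrier: 4.0 kcal/mol in electronic energy, 4.7 kcal/mol in free energy; the correction is +0.7 kcal/mol. One molecule keeps its translation and nearly all its rotation: the entropy term alone comes to +1.3 kcal/mol. In the 65 steps counted for this class the median correction is +2.3 kcal/mol, four in five from +1.5 kcal/mol to +3.5 kcal/mol; this step's correction lies under that range. With only the electronic barrier of a further step in hand: add 2.3 kcal/mol, keep 1.2 kcal/mol as margin; at least four of five counted steps lay inside. Here: 4.0 kcal/mol plus 2.3 kcal/mol makes 6.3 kcal/mol, against 4.7 kcal/mol computed: 1.6 kcal/mol apart, outside the margin.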